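Question: for the rearrangement `[H]/N=[C:2]([C:8](=O)O)\[C:7](C)=[N:1]/[H]>>[H]/N=[C:2]1\[NH:1][C:7]1(C)[C:8](=O)O`, what would a reader of the structures alone forecast for the transition state and the barrier, and what does the calculation give?

The forecaster pictured the carboxyl carbon as shifting between the two imine carbons while a three-membered ring closes. It reasoned that the carboxyl carbon would bridge the two carbons at the transition state, and it thought that the imine nitrogen would by then be close to its new partner. The forecaster judged the migrating group to be a poor one for such a shift. It reasoned that the imine nitrogen would be a weak nucleophile, and it thought that the diimine would have to twist before the attack could happen. The forecaster argued that the methyl group and the carboxyl group would give some stabilisation, but it thought that this would not pay for the small ring and for the carbon-carbon bond that is given up. From this the forecaster concluded that the barrier would be a costly one. It expected the product to lie well above the reactant, so it expected a late transition state. The new ring bond was expected to be close to its final length, and the breaking bond was expected to be clearly stretched.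

Now the structures themselves. The reactant is `[H]/N=[C:2]([C:8](=O)O)\[C:7](C)=[N:1]/[H]`, in which C2 carries the carboxyl carbon C8 and C7 carries the methyl group and the doubly bonded N1. The product is `[H]/N=[C:2]1\[NH:1][C:7]1(C)[C:8](=O)O`, a ring of three atoms made of C2, N1 and C7. Between the two pictures C8-C7 forms, C2-N1 forms and C8-C2 breaks, while C7-N1 drops to a single bond. The four reacting atoms make up a ring of four at the saddle point.

For the geometry there, the calculation gives 1.82 Å for C8-C7 and 2.46 Å for C2-N1 and 2.18 Å for C8-C2 at the transition state. For what follows, charges are IAO charges and bond orders are Wiberg bond orders in the IAO basis, at B3LYP-D3(BJ)/def2-SVP on the data set's geometries. The calculation finds a C8-C2 bond order of 0.24 at the transition state and a C7-N1 bond order of 1.41. For the two new bonds, the bond order of C8-C7 at the transition state, 0.49, is larger than that of C2-N1, 0.27. On how far each bond has changed: C8-C2 has made 76% of its change in bond order at the transition state, C8-C7 has made 50% of its change in bond order, and C2-N1 has made 22% of its change in bond order. As an average, the three forming and breaking bonds have made 49% of their change in bond order on average. The calculation also gives a synchronicity of 0.72 at the transition state. The charges it gives are -0.60 e on N1 at the transition state and 0.49 e on C8.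

The remaining question is how high the saddle point stands. As a convention, energies are given in electronic energy at B3LYP-D3/TZVP in the gas phase, unless something else is named, and a barrier is counted from the reactant as the data set optimised it on its own. The energies are the RGD1 data set's own, at B3LYP-D3/TZVP; the set assigned the saddle point to this reaction with a trained classifier and reports no path followed from it at a DFT level; bond orders and charges are ours, at B3LYP-D3(BJ)/def2-SVP on the data set's geometries. The calculation gives a barrier in electronic energy at B3LYP-D3/TZVP in the gas phase (above the reactant as the data set optimised it on its own) that comes to 79.0 kcal/mol. Between the two sides it gives a reaction energy of 16.8 kcal/mol in electronic energy at B3LYP-D3/TZVP in the gas phase (between the molecules of the two sides, each as the data set optimised it on its own). For the back reaction this leaves a reverse barrier of 62.2 kcal/mol in electronic energy at B3LYP-D3/TZVP in the gas phase (above the product as the data set optimised it on its own).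

The verdicts come item by item. On the barrier: the blind forecast of 55.0 kcal/mol for the barrier in electronic energy at B3LYP-D3/TZVP in the gas phase (above the reactant as the data set optimised it on its own) lies 24.0 kcal/mol under the calculated value. On the ring bond: the blind forecast of 1.75 Å for C2-N1 at the transition state is 0.71 Å shorter than the calculated value. On the bond that is given up: the forecast of 2.05 Å for C8-C2 is 0.13 Å shorter than the calculated value and counts as a hit. On the position of the saddle point: the blind forecast that the transition state would be late does not hold: this is a central transition state.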